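What sits on the reacting atoms of `[N-:6]=[N+:7]=[O:4].CC(=O)[C:5](C)=[CH2:2]>>CC(=O)[C@@:5]1(C)[N:6]=[N:7][O:4][CH2:2]1`? C5 carries a methyl group and an acetyl group, while C2 is a methylene end. In the other molecule, O4 and N6 are the two ends of a three-atom chain with N7 in the middle.

The step drawn here, read from left to right, is a 1,3-dipolar cycloaddition of nitrous oxide to an alkene.

Which bonds have to change? O4-C2 forms and N6-C5 forms. C2-C5 drops to a single bond, and O4-N7 drops to a single bond. The product ring holds five atoms.

What would one expect from these structures alone? The forecaster reasoned that nitrous oxide was a reluctant partner for an alkene. The forecaster argued that the nitrogen end had to reach the carbon bearing the methyl and acetyl groups, and that this should cost something at the transition state. It expected a barrier above that of the unsubstituted case. The forecaster reasoned that two new sigma bonds should pay for two lost pi bonds, and that the new ring and the lost conjugation of the carbonyl would erode that gain. It expected the adduct to lie below the separated molecules.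

Before any number can mean something, its terms must be fixed. What follows is electronic energy at ωB97M-V/def2-TZVP on geometries from B3LYP-D3(BJ)/def2-SVP in the gas phase, with each barrier counted from the separated molecules, wherever nothing else is named.

How high is the saddle point, then? The calculation places it at a 29.2 kcal/mol barrier in electronic energy above the separated molecules at ωB97M-V/def2-TZVP//B3LYP-D3(BJ)/def2-SVP in the gas phase. The blind forecast of 29.0 kcal/mol for the barrier in electronic energy above the separated molecules at ωB97M-V/def2-TZVP//B3LYP-D3(BJ)/def2-SVP in the gas phase was 0.2 kcal/mol too low, which counts as a hit.

Does that number depend on where the count begins? The two partners can also start as a complex, and from that minimum the path shows a 30.8 kcal/mol barrier in electronic energy above the complex of the two partners at ωB97M-V/def2-TZVP//B3LYP-D3(BJ)/def2-SVP in the gas phase. What about the level that supplied the geometries? Counted from the complex of the two partners the barrier in electronic energy at B3LYP-D3(BJ)/def2-SVP in the gas phase is 2.9 kcal/mol higher than counted from the separated molecules. Keep basis-set superposition in mind: with a double-zeta basis, partners that sit close use each other's basis functions, so the complex and the saddle point both come out a few kcal/mol too low relative to the separated molecules.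

How far does the method alone move the barrier, with the structures left untouched? On the geometries optimised at B3LYP-D3(BJ)/def2-SVP, the saddle point's and those of the minima on both sides, the barrier in electronic energy above the separated molecules in the gas phase comes to 24.1 kcal/mol at B3LYP-D3(BJ)/def2-SVP, 22.2 kcal/mol at B3LYP-D3(BJ)/6-31G(d), 28.4 kcal/mol at M06-2X/6-311+G(d,p), 32.4 kcal/mol at ωB97X-D/def2-TZVP and 29.2 kcal/mol at ωB97M-V/def2-TZVP. What does each alternative do against the level of the geometries? Take the first: in electronic energy in the gas phase, the change from B3LYP-D3(BJ)/def2-SVP to B3LYP-D3(BJ)/6-31G(d)//B3LYP-D3(BJ)/def2-SVP lowers the barrier, counted from the separated molecules, by 1.9 kcal/mol. Next, in electronic energy in the gas phase, the change from B3LYP-D3(BJ)/def2-SVP to M06-2X/6-311+G(d,p)//B3LYP-D3(BJ)/def2-SVP raises the barrier, counted from the separated molecules, by 4.3 kcal/mol. Finally, in electronic energy in the gas phase, the change from B3LYP-D3(BJ)/def2-SVP to ωB97X-D/def2-TZVP//B3LYP-D3(BJ)/def2-SVP raises the barrier, counted from the separated molecules, by 8.3 kcal/mol.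

Where does the step lead? The adduct comes with a -9.4 kcal/mol reaction energy in electronic energy between the separate, relaxed molecules of the two sides at ωB97M-V/def2-TZVP//B3LYP-D3(BJ)/def2-SVP in the gas phase. The blind forecast of -6.0 kcal/mol for the reaction energy in electronic energy between the separate, relaxed molecules of the two sides at ωB97M-V/def2-TZVP//B3LYP-D3(BJ)/def2-SVP in the gas phase was 3.4 kcal/mol too high. The path spans a -7.6 kcal/mol reaction energy in electronic energy between the minima at the two ends of the path at ωB97M-V/def2-TZVP//B3LYP-D3(BJ)/def2-SVP in the gas phase. The geometry level has a -1.7 kcal/mol reaction energy in electronic energy between the minima at the two ends of the path at B3LYP-D3(BJ)/def2-SVP in the gas phase.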